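`Fc1cccc([C:5]#[N+:9][S-:6])c1.CC(C)(C)[C:7]#[CH:4]>>CC(C)(C)[c:7]1[c:5](-c2cccc(F)c2)[n:9][s:6][cH:4]1`

`C[C:5]#[N+:9][S-:6].CC(C)(C)[C:7]#[CH:4]>>CC(C)(C)[c:7]1[c:5](C)[n:9][s:6][cH:4]1`

Taken from left to right as drawn, each of the two reactions is a 1,3-dipolar cycloaddition of a nitrile sulfide to an alkyne.

The single change between the two reactions is the group on C5: a 3-fluorophenyl group in the 3-fluorophenyl member, a methyl group in the methyl member. The left-hand side of each reaction holds two molecules. One is a nitrile sulfide, a chain of C5, N9 and S6, with C5 triply bonded to N9, a formal positive charge on N9 and a formal negative charge on S6. The other is the alkyne common to both members, with C7 triply bonded to C4; C7 bears a tert-butyl group and C4 a hydrogen. The right-hand side of each reaction holds one molecule, a five-membered ring of C4, C7, C5, N9 and S6 with no formal charges. Two bonds form: C5-C7 joins the carbon end of the chain to the alkyne carbon bearing the tert-butyl group, and S6-C4 joins the sulfur end to the alkyne carbon bearing the hydrogen. No pair of bonded atoms is parted. C5-N9 and C7-C4 are drawn as triple bonds on the left-hand side and as ring bonds on the right-hand side. The changed group stands on C5 on both sides, directly on an atom whose bonds change. In the ring, C5 lies between N9 and C7, which places the changed group next to the carbon bearing the tert-butyl group.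

The same structures, those optimised at B3LYP-D3(BJ)/def2-SVP, are used at both levels; the reaction energies compared are electronic ones, for the gas phase; right-hand side less left-hand side, taken between the separate, relaxed molecules of the two sides: that is either member's reaction energy; two reaction energies within 1.0 kcal/mol of each other are too close to call; otherwise the more negative one is named as the lower.

At B3LYP-D3(BJ)/def2-SVP the reaction energy of the 3-fluorophenyl member is -74.1 kcal/mol and that of the methyl member -76.7 kcal/mol, so that the methyl member lies 2.6 kcal/mol lower.

At ωB97M-V/def2-TZVP, -82.0 kcal/mol is computed as the reaction energy of the 3-fluorophenyl member, -81.8 kcal/mol as that of the methyl member; neither is named as the lower, since 0.2 kcal/mol is too close to call.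

The difference, the methyl member's reaction energy less the 3-fluorophenyl member's, is itself a reaction energy: that of a formal exchange, the methyl member's reaction run forwards and the 3-fluorophenyl member's run backwards.

The step from B3LYP-D3(BJ)/def2-SVP to ωB97M-V/def2-TZVP changes the reaction energy of the 3-fluorophenyl member by -7.9 kcal/mol and that of the methyl member by -5.1 kcal/mol; the difference between the two changes by 2.8 kcal/mol, from -2.6 kcal/mol to +0.2 kcal/mol.

The count for this class covers 434 pairs built from 325 reactions: a pair's difference changes by a median of 0.5 kcal/mol, against 6.5 kcal/mol for a reaction energy alone, both as sizes; in eight pairs out of ten the change is 1.1 kcal/mol or less; a lower member can be named at B3LYP-D3(BJ)/def2-SVP in 229 pairs: at ωB97M-V/def2-TZVP the same member is lower in 199, the other in 6, and the call is too close in 24; this pair is one of the pairs counted for the class.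

For one more pair from the class, take the difference as it stands at B3LYP-D3(BJ)/def2-SVP and use that value at ωB97M-V/def2-TZVP: eight pairs out of ten stay within 1.1 kcal/mol; the lower member stays the lower in 199 of 229 pairs that can be ranked; for a single reaction energy the median shift is 6.5 kcal/mol: at least twice a difference's 0.5 kcal/mol; what is measured is the change of level, not the error of either level.

Carried over unchanged, this pair's difference would be off by 2.8 kcal/mol, outside the 1.1 kcal/mol allowed; the ranking that can be given at B3LYP-D3(BJ)/def2-SVP, with the methyl member lower, is too close to call at ωB97M-V/def2-TZVP.

How often such an estimate holds was counted on some computed cases of the class; for further cases it may hold less often.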